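The question is what the step `CN(C)C(=O)[C@@H:1]1[CH2:5][O:8][C:3]1=O>>CN(C)C(=O)[CH:1]=[C:3]=O.[CH2:5]=[O:8]` does to the bonds of its four-membered ring, and what barrier the calculation assigns to it. The bonds to be broken are C1-C5 and O8-C3, and the drawing shows no bond forming between atoms that were apart. As drawn, from left to right, this step is a [2+2] cycloreversion of a beta-lactone to a ketene and a carbonyl compound. The reactant is a four-membered lactone whose ring runs through C1, C5, O8 and C3, with the ester oxygen O8 bonded to the carbonyl carbon C3 and to the methylene carbon C5. C3 carries a further oxygen as its carbonyl group, and this oxygen stands outside the ring. C1 is the stereocentre of the lactone: it bears one hydrogen and the dimethylamide group, whose carbonyl carbon is bonded directly to C1. C1-C3 rises to a double bond, which gives the ketene `CN(C)C(=O)[CH:1]=[C:3]=O`, where C3 is doubly bonded to both C1 and its oxygen. In the ketene C1 is no stereocentre. C5-O8 rises to a double bond, which gives formaldehyde `[CH2:5]=[O:8]`, with C5 as its carbon and O8 as its oxygen. Barriers are told in electronic energy, at B3LYP-D3(BJ)/def2-SVP; each barrier stands above the reactant at its lowest located minimum; no structure was relaxed in a solvent model: each such model acts on the gas-phase geometries as they are. In a conductor-like polarizable continuum model of acetonitrile this step's barrier is 57.1 kcal/mol; in the SMD (solvation model based on density) continuum model of acetonitrile it is 57.8 kcal/mol: the change of model shifts the barrier by +0.7 kcal/mol. Among the steps counted for the class, 167 in all, the shifts centre on a median of +0.5 kcal/mol, with eight of ten inside +0.3 kcal/mol to +0.8 kcal/mol; this step belongs to those counted and lies within that span. With a further step of the class in view, the estimate of the barrier in the SMD model of acetonitrile is the value in the conductor-like model of acetonitrile plus 0.5 kcal/mol; the margin that goes with the estimate is 0.3 kcal/mol, the span's greatest distance from the median; the margin is on the shift alone, not on how true either model is; the margin of this class is larger than half of its median shift (0.3 kcal/mol against 0.5 kcal/mol): in eight of ten counted steps the barrier shifts the same way, by +0.3 kcal/mol at one end and +0.8 kcal/mol at the other. Carried out on this step, the rule gives 57.1 kcal/mol plus 0.5 kcal/mol, that is 57.6 kcal/mol; the calculation in the SMD model of acetonitrile gives 57.8 kcal/mol; the two lie 0.2 kcal/mol apart, inside the margin; with nothing added the gap would be 0.7 kcal/mol.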